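`CNC(=O)[C@H:3]([CH2:4][CH:1]=[CH2:7])[CH:8]=[CH2:2]>>CNC(=O)/[CH:3]=[CH:8]/[CH2:2][CH2:7][CH:1]=[CH2:4]`

`c1ccc(O[C@H:3]([CH2:4][CH:1]=[CH2:7])[CH:8]=[CH2:2])cc1>>c1ccc(O/[CH:3]=[CH:8]/[CH2:2][CH2:7][CH:1]=[CH2:4])cc1`

The two reactions drawn here belong to one class: read from left to right, each is a Cope rearrangement.

The single change between the two structures is the group on C3. In the methylcarbamoyl member, C3 is bonded to a carbonyl carbon, which carries the carbonyl oxygen and a nitrogen with one methyl group. In the phenoxy member, C3 is bonded to an oxygen, which carries a benzene ring. The rest is one skeleton for both. C3 also has one hydrogen and two carbon arms: the methylene C4, bonded to C1, which is double-bonded to the terminal C7; and C8, double-bonded to the terminal C2. Read along the chain, that gives C7, C1, C4, C3, C8, C2: six carbons with a double bond at each end. C7-C2 forms, joining the two chain ends, and C4-C3 breaks. C1-C4 rises to a double bond, as does C3-C8, while C7-C1 and C8-C2 each drop to a single bond. The varied group therefore sits directly on a reacting atom, one end of the breaking bond. Both products are open chains with a terminal methylene at C4 and a trans C3-C8 double bond: the methylcarbamoyl member gives an amide, the phenoxy member a phenyl ether.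

No lower barrier is named where the two lie within 1.0 kcal/mol; both levels are asked on one set of geometries, optimised at B3LYP-D3(BJ)/def2-SVP; the numbers compared are electronic energies in the gas phase; a barrier means, for both members, the height above the reactant at its lowest located minimum.

At B3LYP/def2-SVP one finds a barrier of 32.1 kcal/mol for the methylcarbamoyl member and of 34.2 kcal/mol for the phenoxy member; the gap is 2.1 kcal/mol, and the lower barrier is the methylcarbamoyl member's.

The methylcarbamoyl member comes to a barrier of 30.2 kcal/mol at B3LYP-D3(BJ)/def2-SVP, the phenoxy member to one of 31.8 kcal/mol: the two lie 1.6 kcal/mol apart, and the methylcarbamoyl member has the lower barrier.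

From B3LYP/def2-SVP to B3LYP-D3(BJ)/def2-SVP the methylcarbamoyl member's barrier moves by -1.9 kcal/mol and the phenoxy member's by -2.4 kcal/mol; with its sign, as the phenoxy member's barrier less the methylcarbamoyl member's, the gap reads +2.1 kcal/mol and then +1.6 kcal/mol: a move of 0.5 kcal/mol.

Over 249 counted pairs, made of 192 reactions of this class, the median size of a barrier's move is 2.7 kcal/mol, that of a gap's move 0.5 kcal/mol; 0.9 kcal/mol or less holds for eight of ten gaps; where the gap is called at B3LYP/def2-SVP, in 152 pairs, the order holds at B3LYP-D3(BJ)/def2-SVP in 130, turns in 1 and is too close to call in 21; this pair is among those counted.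

Should a further pair of this class come up, the gap at B3LYP-D3(BJ)/def2-SVP is estimated as the gap at B3LYP/def2-SVP, plus or minus 0.9 kcal/mol in eight cases of ten; the barriers themselves move at least twice as far: 2.7 kcal/mol in the median against 0.5 kcal/mol; what is counted is how the change of level carries through a pair, not the error of either level.

This pair's gap moves by 0.5 kcal/mol, within the 0.9 kcal/mol that eight of ten keep; the pair's order holds: the methylcarbamoyl member has the lower barrier at B3LYP/def2-SVP and at B3LYP-D3(BJ)/def2-SVP.

How often such an estimate holds was counted on some computed cases of the class; for further cases it may hold less often.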